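What has to be made and broken in `C/[N:7]=[C:4](c1ccoc1)/[CH:1]=[C:9](/C)[O:2][C:8](C)=O>>C[N:7](/[C:4](c1ccoc1)=[CH:1]\[C:9](C)=[O:2])[C:8](C)=O`? One bond of each kind: N7-C8 forms and O2-C8 breaks.

The step drawn here, read from left to right, is a 1,5-shift of an acyl group from oxygen to nitrogen.

What is the reactant? It is an open chain that joins an imine to an enol ester. N7 carries a methyl group and is double-bonded to C4. C4 bears a five-membered furan ring, attached through a ring carbon not adjacent to the ring oxygen, and is single-bonded to C1. C1 carries one hydrogen and is double-bonded to C9. C9 carries a methyl group and is single-bonded to O2. O2 links C9 to C8, the carbonyl carbon of an acetyl group.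

Where do the two ends of the shift lie? The chain from O2 to N7 runs over C9, C1 and C4, five atoms with both ends counted. C8 is bonded to O2 at one end of this chain and has N7 as its new partner at the other end.

What happens to the bonds in between? Four of them change order. N7-C4 drops to a single bond, C4-C1 rises to a double bond, C1-C9 drops to a single bond, and C9-O2 rises to a double bond.

What is new in the product? N7 is now an amide nitrogen, bearing the acetyl group as well as its methyl group and C4. O2 is now the oxygen of a ketone carbonyl at C9.

What stays untouched? The furan ring, the three methyl groups and the carbonyl oxygen on C8 keep their bonds, and no hydrogen changes its atom.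

Geometries from B3LYP-D3(BJ)/def2-SVP; on them electronic energies in the gas phase, barriers from the reactant at its lowest located minimum.

From B3LYP/def2-SVP to B3LYP-D3(BJ)/def2-SVP this step's barrier goes from 6.6 kcal/mol to 7.4 kcal/mol: by +0.8 kcal/mol.

The class's own record, 64 steps computed alike: a median move of -1.8 kcal/mol, eight of ten from -4.8 kcal/mol to -0.6 kcal/mol: this step lies over the upper end of that span.

What to allow for on a next step of this class computed alike: 3.0 kcal/mol around the barrier at B3LYP/def2-SVP with the class's median added, as in eight of ten or more of these steps.

Held against this step: the sum, 4.8 kcal/mol, lies 2.6 kcal/mol from the barrier at B3LYP-D3(BJ)/def2-SVP, 7.4 kcal/mol: inside the allowance.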